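The question: trace the step `CCO[C:8](/[CH:7]=[CH:9]/CCC[CH:2]=[CH2:3])=[CH2:6]>>CCO[C:8]1=[CH:7][C@H:9]2CCC[C@@H:2]2[CH2:3][CH2:6]1` from the reactant end of its path to the product end, and state where the transition state lies and how the new bonds change relative to each other.

Two bonds have to be made, C9-C2 and C6-C3, and no bond breaks outright. Three drawn double bonds change as well: C9-C7 drops to a single bond, C8-C6 drops to a single bond and C2-C3 drops to a single bond. C7-C8 rises to a double bond. As drawn, from left to right, this step is an intramolecular Diels-Alder reaction.

The structures show what is joined to what. C6, C8, C7 and C9 form a chain of four carbons with two double bonds, and C6 is a methylene end on C8. The ethoxy group stands on C8 in both structures. C2 and C3 form the other reacting double bond, with C3 as a methylene end. Three methylene groups link C9 to C2. The drawn product holds a five-membered ring fused to a six-membered ring, and its remaining double bond lies in the six-membered ring. The ring fusion at the saddle point is trans.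

The setting, unless another is named: electronic energy, B3LYP-D3(BJ)/def2-SVP, the gas phase, with a barrier measured from the minimum at the reactant end of the path. In what comes, the charges are IAO charges and the bond orders are of Wiberg's kind, in the IAO basis.

Where does the transition state lie? 47% of the stretch of the path in which the bonds change lies before the transition state. How high does it stand? The calculation gives a 23.5 kcal/mol barrier above the minimum at the reactant end of the path, in electronic energy at B3LYP-D3(BJ)/def2-SVP in the gas phase. Beside it stands a 28.6 kcal/mol barrier above the minimum at the reactant end of the path, in electronic energy at ωB97M-V/def2-TZVP//B3LYP-D3(BJ)/def2-SVP in the gas phase.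

The bonds to look at there are C9-C2 and C6-C3: once 47% of the stretch of the path in which the bonds change lies behind, the electronic energy at B3LYP-D3(BJ)/def2-SVP in the gas phase has come to 23.5 kcal/mol above the minimum at the reactant end of the path; C9-C2 measures 2.20 Å (bond order 0.36), C6-C3 measures 2.24 Å (0.40). How far have C9-C2 and C6-C3 come at this saddle point, measured by bond order? At the transition state the two forming bonds stand, on average, at 38% of their change in bond order; under 40% counts as early and over 60% as late, so it is early; the per cent of the stretch measures something else, the place on the way. Which of C9-C2 and C6-C3 has come further there? C6-C3 and C9-C2 are about equally far along at the transition state. And do C9-C2 and C6-C3 change together or one after the other? Along the path C6-C3 and C9-C2 change together. On the stretch itself, C9-C2 has made half of its change by 55% of the stretch of the path in which the bonds change, and C6-C3 has made half of its change by 53% of that stretch. The path has a single stage.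

Again the atoms to look at are C9, C2, C6 and C3: once 95% of the stretch of the path in which the bonds change lies behind, the electronic energy at B3LYP-D3(BJ)/def2-SVP in the gas phase has come to 13.4 kcal/mol below the minimum at the reactant end of the path; C9-C2 measures 1.69 Å (bond order 0.90), C6-C3 measures 1.71 Å (0.94). At 95% of that stretch the path is not yet at its end: the energy there lies 19.3 kcal/mol above the minimum at the product end of the path. The step has a -32.7 kcal/mol reaction energy between the minima at the two ends of the path, in electronic energy at B3LYP-D3(BJ)/def2-SVP in the gas phase.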